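`C/[N:9]=[N:2]/[NH2:7].CC[C:1](C)=[CH2:4]`

Student: How high is the barrier of this step, and how far does the number depend on the level that is named with it?

Tutor: Start with the ring of six reacting atoms at the saddle point: C1, C4, H7, N7, N2 and N9. The two molecules are `C/[N:9]=[N:2]/[NH2:7]` and `CC[C:1](C)=[CH2:4]`. In the nitrogen chain, N9 carries the methyl group and is drawn with a double bond to N2, and N7 at the other end carries H7. In the alkene, C1 bears a methyl and an ethyl group, and C4 is the methylene end. The product is `[H]/[N:7]=[N:2]/[N:9](C)[C:1](C)(CC)[CH3:4]`. Read the changes off the drawings. C1-N9 forms and C4-H7 forms. N7-H7 breaks. N7-N2 rises to a double bond, N2-N9 drops to a single bond, and C1-C4 drops to a single bond. All of this is written as one step.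

The saddle point and the minima on both sides were optimised at B3LYP-D3(BJ)/def2-SVP, and every other level is a single point on those geometries. What does each level give for the barrier? By how much does each differ from the geometry's own level?

A word on conventions comes before any energy: what follows is electronic energy at B3LYP-D3(BJ)/def2-SVP in the gas phase wherever nothing else is named, with each barrier counted from the separated molecules. The optimisation itself yields a barrier of 28.3 kcal/mol in electronic energy above the separated molecules at B3LYP-D3(BJ)/def2-SVP in the gas phase. With the same name minus the correction term, one finds a barrier of 36.6 kcal/mol in electronic energy above the separated molecules at B3LYP/def2-SVP//B3LYP-D3(BJ)/def2-SVP in the gas phase. Next in the list of names stands a barrier of 36.1 kcal/mol in electronic energy above the separated molecules at M06-2X/def2-TZVP//B3LYP-D3(BJ)/def2-SVP in the gas phase. The remaining single point returns a barrier of 36.2 kcal/mol in electronic energy above the separated molecules at ωB97M-V/def2-TZVP//B3LYP-D3(BJ)/def2-SVP in the gas phase.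

Now the shifts against the geometry's own level, in the same order. In electronic energy in the gas phase, the change from B3LYP-D3(BJ)/def2-SVP to B3LYP/def2-SVP//B3LYP-D3(BJ)/def2-SVP raises the barrier, counted from the separated molecules, by 8.3 kcal/mol. In electronic energy in the gas phase, the change from B3LYP-D3(BJ)/def2-SVP to M06-2X/def2-TZVP//B3LYP-D3(BJ)/def2-SVP raises the barrier, counted from the separated molecules, by 7.9 kcal/mol. In electronic energy in the gas phase, the change from B3LYP-D3(BJ)/def2-SVP to ωB97M-V/def2-TZVP//B3LYP-D3(BJ)/def2-SVP raises the barrier, counted from the separated molecules, by 8.0 kcal/mol.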